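In `C[C:6](=[CH2:2])/[C:3](N)=[CH:9]/O` four carbon atoms run in a chain, C2, C6, C3 and C9. C2 is an unsubstituted methylene end. C6 carries a methyl group, C3 an amino group, and C9 a hydroxyl group and one hydrogen. As drawn, the double bonds lie between C6 and C2 and between C3 and C9, with a single bond between C3 and C6 linking them. The product `C[C:6]1=[C:3](N)[C@H:9](O)[CH2:2]1` holds the same four carbons in a ring, so the two chain ends must be joined. C9-C2 forms. C6-C2 drops to a single bond, C3-C9 drops to a single bond, and C3-C6 rises to a double bond. The methyl and amino groups thus end on the double bond of the product, while the hydroxyl group ends on a saturated carbon, C9, next to the methylene C2. At the saddle point the reacting atoms form a ring of four atoms.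

The saddle point and the minima on both sides were optimised at B3LYP-D3(BJ)/def2-SVP in the gas phase; the other two levels are single points on these structures. How high is the climb to the saddle point? By how much does that number move when the level is changed? Is the ring closure paid back in energy at the product end? An answer needs a convention for the energies: barriers are counted from the minimum at the reactant end of the path; unless something else is named they are given in electronic energy, in the gas phase, at B3LYP-D3(BJ)/def2-SVP.

The shift comes before the barriers themselves. According to the calculation, in electronic energy in the gas phase, the change from B3LYP-D3(BJ)/def2-SVP to M06-2X/def2-TZVP//B3LYP-D3(BJ)/def2-SVP raises the barrier, counted from the minimum at the reactant end of the path, by 2.3 kcal/mol.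

Now the barriers, level after level. The calculation finds that, keeping the structures of the saddle point and of the minima on both sides as B3LYP-D3(BJ)/def2-SVP gave them, the barrier in electronic energy above the minimum at the reactant end of the path in the gas phase is 31.8 kcal/mol at B3LYP-D3(BJ)/def2-SVP, 34.1 kcal/mol at M06-2X/def2-TZVP and 32.9 kcal/mol at ωB97M-V/def2-TZVP.

There remains the balance between open chain and ring. At the level of the geometry the calculation gives a reaction energy of 3.4 kcal/mol in electronic energy between the minima at the two ends of the path at B3LYP-D3(BJ)/def2-SVP in the gas phase. The next level yields a reaction energy of 2.6 kcal/mol in electronic energy between the minima at the two ends of the path at M06-2X/def2-TZVP//B3LYP-D3(BJ)/def2-SVP in the gas phase. The third level yields a reaction energy of 1.1 kcal/mol in electronic energy between the minima at the two ends of the path at ωB97M-V/def2-TZVP//B3LYP-D3(BJ)/def2-SVP in the gas phase.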